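A: The forecaster thought at once of a double migration. In `C=[N:9][CH2:7][CH:4](N)[OH:3]` the hydroxyl oxygen O3 sits on C4, which also carries the amino group, and the imine nitrogen N9 sits on the methylene carbon C7. In `C=[N:9][CH:4](N)[CH2:7][OH:3]` the two heteroatoms have changed places.

B: Then four bonds are involved. C4-N9 forms and C7-O3 forms, while C4-O3 breaks and C7-N9 breaks. What did the forecaster make of the geometry?

A: The forecaster pictured all four reacting atoms partially bonded at once in a four-membered arrangement. It reasoned that the two migrating groups would have to slide across the carbon-carbon bond while that bond stays intact. The forecaster judged such an exchange to be orbitally awkward, so it expected a costly passage.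

B: Did it see any help from the substituents?

A: The forecaster thought that the amino lone pair could ease the departure of O3 from C4 and welcome N9. It expected that help to stay small.

B: And the position of the transition state along the path?

A: The forecaster argued that neither side of the reaction should be strongly preferred. It concluded that the transition state would therefore be central, and that the two changing bonds at C4 would be of almost equal length.

B: Let us go through the computed structure, then. Begin with the bonds at C4, where the amino group stands.

A: At the start, the optimised minimum has C4-O3 at 1.43 Å at the reactant end of the path. The saddle point shows C4-O3 at 2.12 Å at the transition state. On that oxygen distance, the forecast of 1.98 Å for C4-O3 came out 0.14 Å too short, which counts as a hit.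

B: Now the incoming nitrogen at the same carbon.

A: The saddle point geometry has C4-N9 at 2.45 Å, and the finished bond is C4-N9 at 1.46 Å at the product end of the path. The blind forecast of 2.05 Å for C4-N9 at the transition state came out 0.40 Å too short. The two changing bonds at C4 are thus further from equal length than the forecaster expected, with C4-N9 the longer.

B: What about the other carbon, C7?

A: There the calculation finds C7-O3 at 1.90 Å and C7-N9 at 2.07 Å.

B: Lengths are one measure. How far has each bond come in bond order?

A: A word on definitions: the charges are IAO charges and the bond orders are of Wiberg's kind, in the IAO basis, at B3LYP-D3(BJ)/def2-SVP. For the two breaking bonds, C4-O3 has covered 78% of the way to its product bond order at the transition state, and C7-N9 has covered 66% of the way to its product bond order. For the two forming bonds, C7-O3 has covered 39% of the way to its product bond order, and C4-N9 has covered 16% of the way to its product bond order.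

B: Is anything settled about the sequence at C4?

A: Yes: along the path C4-N9 lags behind C4-O3. Also, the path has a single stage.

B: Do the heteroatoms change in charge on the way?

A: The oxygen carries -0.56 e on O3 at the reactant end of the path and -0.71 e on O3 at the transition state. The nitrogen carries -0.25 e on N9 at the reactant end of the path and -0.40 e on N9 at the transition state.

B: Where does that place the saddle point overall?

A: Averaging is the fair measure: on average the four forming and breaking bonds stand at 50% of their change in bond order. As to its position, the blind forecast that the transition state would be central holds: this is a central transition state.

B: Then the energies. Under which convention?

A: Throughout, energies are given in electronic energy at ωB97M-V/def2-TZVP//B3LYP-D3(BJ)/def2-SVP in the gas phase, unless something else is named, and a barrier is counted from the minimum at the reactant end of the path. The two ends of the path are separated by a 0.9 kcal/mol reaction energy in electronic energy between the minima at the two ends of the path at ωB97M-V/def2-TZVP//B3LYP-D3(BJ)/def2-SVP in the gas phase.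

B: And how high is the passage between them?

A: The four-membered saddle point stands at a barrier in electronic energy above the minimum at the reactant end of the path at ωB97M-V/def2-TZVP//B3LYP-D3(BJ)/def2-SVP in the gas phase that comes to 92.6 kcal/mol.

B: How does the forecast compare?

A: In energy, the blind forecast of 62.0 kcal/mol for the barrier in electronic energy above the minimum at the reactant end of the path at ωB97M-V/def2-TZVP//B3LYP-D3(BJ)/def2-SVP in the gas phase came out 30.6 kcal/mol too low.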